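`[cH:2]1[cH:6][n:4][n:9][cH:1][n:11]1.CC(=O)N[C:10](C)=[CH2:5]`

Two bonds have to be made, C6-C5 and C1-C10, and no bond is broken outright. The six-membered ring of `[cH:2]1[cH:6][n:4][n:9][cH:1][n:11]1` holds three carbons and three nitrogens, and its C6 and C1 stand opposite each other. In `[CH2:5]=[C:10](C)NC(C)=O`, the double bond C5-C10 joins a methylene end, C5, to C10, which bears a methyl group and the acetylamino nitrogen. Closing both new bonds turns the flat ring into a bicycle in which C1 and C6 are joined by three two-atom bridges: N9 and N4, N11 and C2, C10 and C5. In the same step, C5-C10 drops to a single bond, N4-N9 rises to a double bond and C2-N11 gains double-bond character. The ring bonds C6-N4, N9-C1, C2-C6 and C1-N11 drop to single bonds.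

The saddle point of this step and the minima on both sides were optimised at B3LYP-D3(BJ)/def2-SVP. The levels ωB97X-D/def2-SVP and ωB97X-D/def2-TZVP are single points on those geometries. How high is the barrier at each of the three levels, and how far apart do the numbers lie? What follows is electronic energy at B3LYP-D3(BJ)/def2-SVP in the gas phase wherever nothing else is named, with each barrier counted from the separated molecules.

Take the change of functional on the same basis set. Here, set against B3LYP-D3(BJ)/def2-SVP, ωB97X-D/def2-SVP//B3LYP-D3(BJ)/def2-SVP raises the barrier, counted from the separated molecules, by 2.7 kcal/mol, both in electronic energy in the gas phase. Then the basis set changes as well, and set against B3LYP-D3(BJ)/def2-SVP, ωB97X-D/def2-TZVP//B3LYP-D3(BJ)/def2-SVP raises the barrier, counted from the separated molecules, by 7.1 kcal/mol, both in electronic energy in the gas phase.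

What, then, are the barriers themselves? Keeping the structures of the saddle point and of the minima on both sides as B3LYP-D3(BJ)/def2-SVP gave them, the barrier in electronic energy above the separated molecules in the gas phase is 15.9 kcal/mol at B3LYP-D3(BJ)/def2-SVP, 18.6 kcal/mol at ωB97X-D/def2-SVP and 23.0 kcal/mol at ωB97X-D/def2-TZVP.

Now the reaction energies, with the levels in the same order. The minima on the two sides give a reaction energy in electronic energy between the separate, relaxed molecules of the two sides at B3LYP-D3(BJ)/def2-SVP in the gas phase that comes to -11.8 kcal/mol. Next comes a reaction energy in electronic energy between the separate, relaxed molecules of the two sides at ωB97X-D/def2-SVP//B3LYP-D3(BJ)/def2-SVP in the gas phase that comes to -17.9 kcal/mol. The third entry is a reaction energy in electronic energy between the separate, relaxed molecules of the two sides at ωB97X-D/def2-TZVP//B3LYP-D3(BJ)/def2-SVP in the gas phase that comes to -13.4 kcal/mol.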